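On seeing `N#C[C:7]1=[C:8](c2c(F)c(F)c(F)c(F)c2F)[C@@H:4]2O[C@H:6]1[CH:3]=[CH:1]2>>N#C[C:7]#[C:8]c1c(F)c(F)c(F)c(F)c1F.o1[cH:4][cH:1][cH:3][cH:6]1`, the forecaster thought of the oxygen bridge across C4 and C6.

I read the drawing myself before going on. The reactant is a bicycle. C4 and C6 are the bridgeheads, and the oxygen ties them. Two carbon bridges run between them as well. One is C1 and C3, a ring alkene with a hydrogen on each carbon. The other is C7 and C8, the substituted alkene. C7 carries the cyano group. C8 carries the pentafluorophenyl group. C8 is bonded to C4, and C7 is bonded to C6. The right side of the arrow holds an alkyne with those same two groups, and a furan.

As drawn, from left to right, this step is a retro-Diels-Alder loss of an alkyne from a 7-oxanorbornadiene to a furan.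

Now I do the bookkeeping and commit to it. C4-C8 breaks. C6-C7 breaks. C7-C8 rises to a triple bond. C1-C3 drops to a single bond. C4-C1 rises to a double bond, and so does C3-C6. The oxygen keeps its bonds to C4 and C6, and it ends up in the furan ring.

Back to the forecaster. The forecaster reasoned that the two bonds would lengthen at once. It reasoned that the barrier would be set by the cost of stretching two sigma bonds. It argued that this cost would fall due before the furan ring paid anything back. It guessed one number for that barrier.

The forecaster reasoned that both substituents would stabilize charge or spin at their alkene carbons. It judged the cyano group to be the stronger of the two at this. It expected C6-C7 to stretch somewhat beyond C4-C8. It guessed a length for each bond on that footing. It pictured both bonds stretched past their reactant values and short of severed. It concluded that the transition state would be central.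

Now the calculation. I take the path itself. The path runs in one stage, and its saddle point carries a single imaginary frequency of 419i cm-1.

Next, the two bonds that break. The optimised structure starts with a C4-C8 distance of 1.56 Å at the reactant end of the path and a C6-C7 distance of 1.56 Å.

I go to the saddle point and take the bond to C8. The optimised geometry gives a C4-C8 distance of 2.12 Å at the transition state. The forecast of 2.18 Å for C4-C8 came out 0.06 Å too long, which counts as a hit.

The bond to C7 is next. Here the geometry shows a C6-C7 distance of 2.22 Å. The forecast of 2.26 Å for C6-C7 came out 0.04 Å too long, which counts as a hit.

What does the imaginary mode do? Of the stretching of the two breaking bonds in the imaginary mode, C4-C8 makes up 52%.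

Now I want bond orders. The bond orders are of Wiberg's kind, in the IAO basis and the charges are IAO charges, at B3LYP-D3(BJ)/def2-SVP. The two breaking bonds appear as C4-C8 with a bond order of 0.41 at the transition state and C6-C7 with a bond order of 0.33. The ring around the oxygen has its own values, with C4-C1 with a bond order of 1.29, C3-C6 with a bond order of 1.31 and C1-C3 with a bond order of 1.55. The alkyne bond stands apart, as C7-C8 with a bond order of 2.15.

How far along is the whole event? C4-C8 stands at 57% of its change in bond order, and C6-C7 stands at 64% of its change in bond order. On average the two breaking bonds stand at 61% of their change in bond order. The blind forecast that the transition state would be central does not hold: the saddle point is late.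

Energies come last. The level is ωB97M-V/def2-TZVP//B3LYP-D3(BJ)/def2-SVP in the gas phase and the energies are given in electronic energy with zero-point energy, unless something else is named; a barrier is counted from the minimum at the reactant end of the path. For the step as a whole, the calculation gives a reaction energy of 12.1 kcal/mol in electronic energy with zero-point energy between the minima at the two ends of the path at ωB97M-V/def2-TZVP//B3LYP-D3(BJ)/def2-SVP in the gas phase.

One height remains. The calculation puts this step at a 36.6 kcal/mol barrier in electronic energy with zero-point energy above the minimum at the reactant end of the path at ωB97M-V/def2-TZVP//B3LYP-D3(BJ)/def2-SVP in the gas phase. The blind forecast of 27.0 kcal/mol for the barrier in electronic energy with zero-point energy above the minimum at the reactant end of the path at ωB97M-V/def2-TZVP//B3LYP-D3(BJ)/def2-SVP in the gas phase came out 9.6 kcal/mol too low.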